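`FC(F)[CH2:1][OH:7].C/[N:5]=[CH:4]/c1ccccc1Cl`

C1 bears a difluoromethyl group, O7 and two hydrogens, one of them H1, and O7 bears H7. On the imine, C4 bears one hydrogen and a phenyl ring with chlorine on the ring carbon next to the point of attachment, and N5 bears a methyl group. C4-N5 is drawn as a double bond. The step as drawn: `FC(F)[CH2:1][OH:7].C/[N:5]=[CH:4]/c1ccccc1Cl>>FC(F)[CH:1]=[O:7].C[NH:5][CH2:4]c1ccccc1Cl`.

Reading the two sides: H1-C4 forms and H7-N5 forms, while H1-C1 breaks and O7-H7 breaks. C1-O7 rises to a double bond and C4-N5 drops to a single bond. H1 travels from carbon to carbon, and H7 travels from oxygen to nitrogen.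

The step drawn here, read from left to right, is an uncatalysed transfer of two hydrogens from an alcohol to an imine.

The saddle point and the minima on both sides were optimised at B3LYP-D3(BJ)/def2-SVP, and every other level here is a single point on those structures. Everything below concerns this one saddle point. What does going to each other level do to the barrier? How high is the barrier at each level, and what reaction energy comes with each?

For these notes, energies are given in electronic energy at B3LYP-D3(BJ)/def2-SVP in the gas phase and a barrier is counted from the separated molecules, unless something else is named.

Take the basis set alone to begin with: in electronic energy in the gas phase, the change from B3LYP-D3(BJ)/def2-SVP to B3LYP-D3(BJ)/6-31G(d)//B3LYP-D3(BJ)/def2-SVP raises the barrier, counted from the separated molecules, by 1.9 kcal/mol. Then a new functional on the same basis set: in electronic energy in the gas phase, the change from B3LYP-D3(BJ)/def2-SVP to ωB97X-D/def2-SVP//B3LYP-D3(BJ)/def2-SVP raises the barrier, counted from the separated molecules, by 4.4 kcal/mol. Next, two levels with another functional and another basis set as well. For the first of these, in electronic energy in the gas phase, the change from B3LYP-D3(BJ)/def2-SVP to M06-2X/6-311+G(d,p)//B3LYP-D3(BJ)/def2-SVP raises the barrier, counted from the separated molecules, by 10.5 kcal/mol. For the second, in electronic energy in the gas phase, the change from B3LYP-D3(BJ)/def2-SVP to ωB97M-V/def2-TZVP//B3LYP-D3(BJ)/def2-SVP raises the barrier, counted from the separated molecules, by 10.4 kcal/mol.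

Now the barriers themselves, levels in the same order. The calculation starts from an 18.9 kcal/mol barrier at B3LYP-D3(BJ)/def2-SVP in the gas phase, in electronic energy, above the separated molecules. The new basis set gives a 20.8 kcal/mol barrier at B3LYP-D3(BJ)/6-31G(d)//B3LYP-D3(BJ)/def2-SVP in the gas phase, in electronic energy, above the separated molecules. The new functional on the old basis set gives a 23.3 kcal/mol barrier at ωB97X-D/def2-SVP//B3LYP-D3(BJ)/def2-SVP in the gas phase, in electronic energy, above the separated molecules. The pair opens with a 29.4 kcal/mol barrier at M06-2X/6-311+G(d,p)//B3LYP-D3(BJ)/def2-SVP in the gas phase, in electronic energy, above the separated molecules. Its second member gives a 29.3 kcal/mol barrier at ωB97M-V/def2-TZVP//B3LYP-D3(BJ)/def2-SVP in the gas phase, in electronic energy, above the separated molecules.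

Now the reaction energies, levels again in the same order. The geometry's own level gives a 5.8 kcal/mol reaction energy at B3LYP-D3(BJ)/def2-SVP in the gas phase, in electronic energy, between the separate, relaxed molecules of the two sides. Next in the notes comes a 5.3 kcal/mol reaction energy at B3LYP-D3(BJ)/6-31G(d)//B3LYP-D3(BJ)/def2-SVP in the gas phase, in electronic energy, between the separate, relaxed molecules of the two sides. Then comes a 3.8 kcal/mol reaction energy at ωB97X-D/def2-SVP//B3LYP-D3(BJ)/def2-SVP in the gas phase, in electronic energy, between the separate, relaxed molecules of the two sides. The pair opens with a 7.0 kcal/mol reaction energy at M06-2X/6-311+G(d,p)//B3LYP-D3(BJ)/def2-SVP in the gas phase, in electronic energy, between the separate, relaxed molecules of the two sides. Its second member gives a 5.3 kcal/mol reaction energy at ωB97M-V/def2-TZVP//B3LYP-D3(BJ)/def2-SVP in the gas phase, in electronic energy, between the separate, relaxed molecules of the two sides.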